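The ring of atoms in which the bonds change runs through the labelled atoms of `C[C:1]([O:2][C@H:5](c1ccccn1)[CH:3]=[CH2:9])=[CH2:8]>>C[C:1](=[O:2])[CH2:8][CH2:9]/[CH:3]=[CH:5]/c1ccccn1`. The step drawn here, read from left to right, is a Claisen-type [3,3]-sigmatropic rearrangement of an allyl vinyl or allyl aryl ether, sulfide or amine. At the saddle point C8, C1, O2, C5, C3 and C9 form a ring of six atoms, chair in shape. The reactant is an ether in which O2 links C1 to C5. C1 carries a methyl group and a double bond to the methylene end C8. C5 is a stereocentre: it carries one hydrogen, a pyridine ring joined through the carbon next to the ring nitrogen, and C3, which is double-bonded to the methylene end C9. Between the two methylene ends, C8-C9 forms, and O2-C5 breaks. C1-O2 rises to a double bond, C8-C1 drops to a single bond, C5-C3 rises to a double bond and C3-C9 drops to a single bond. The product is a ketone: C1 now bears O2 as its carbonyl oxygen, beside the methyl group and C8; C8 and C9 are methylene groups joined to each other; and C5, no longer a stereocentre, bears one hydrogen and the pyridine ring on a trans double bond to C3. B3LYP-D3(BJ)/def2-SVP, gas phase, for energies, geometries and harmonic frequencies alike; in this class one molecule passes through the saddle point, and both barriers count from the reactant at its lowest located minimum. Zero-point energy is what a molecule's vibrations keep at absolute zero; a barrier takes in its change from starting point to saddle point. The electronic barrier of this step, 24.5 kcal/mol, becomes 23.1 kcal/mol with zero-point energy: the correction amounts to -1.4 kcal/mol. Over 2,211 counted steps of the class: a median correction of -1.4 kcal/mol, -1.8 kcal/mol to -0.9 kcal/mol for four in five; this step's correction lies inside that range. Taking 1.4 kcal/mol off the electronic barrier of each of these steps gave the one with zero-point energy to within 0.5 kcal/mol in at least four cases in five: the margin to keep. Applied here the rule yields 23.1 kcal/mol, the calculation 23.1 kcal/mol; that leaves 0.0 kcal/mol, which is inside the margin.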